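Bonds to make and break in `C[C@H:1]1[CH:5]=[C:9](C(F)F)[CH2:2][N:4]=[N:6]1>>C/[CH:1]=[CH:5]\[C:9](C(F)F)=[CH2:2].[N:4]#[N:6]`: C1-N6 breaks and C2-N4 breaks, and no bond forms between atoms that are apart in the reactant. Note to self on the reactant: it is a six-membered ring with two neighbouring nitrogens joined by a double bond and one carbon-carbon double bond on the opposite side. C1 is the stereocentre. It carries a methyl group and one hydrogen, and it sits next to N6 on one side and C5 on the other. C2 is a methylene carbon between N4 and C9. C5 bears one hydrogen, C9 bears the difluoromethyl group, and these two are the double-bonded pair of the ring. Once both carbon-nitrogen bonds are gone, the ring is open and N4 and N6 leave as dinitrogen, the N4-N6 double bond becoming a triple bond. The four ring carbons stay behind as an open-chain diene: C1-C5 rises to a double bond, drawn (Z), C9-C2 rises to a double bond, and C5-C9 drops to a single bond. C1 now bears its methyl group and one hydrogen on an alkene carbon, and C2 is a terminal methylene carbon.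

48 reactions that we have computed ourselves make up a card (a summary in numbers, counted over reactions of one class) of this reaction's class: each is, as drawn, a retro-Diels-Alder loss of dinitrogen from a 3,6-dihydropyridazine to a diene; all of them start from a 3,6-dihydropyridazine with groups beside nitrogen and on the double bond; for each the path counted is the one that forms the new stereogenic double bond in the (Z) form. Measured from the minimum at the reactant end of the path, every barrier here is an electronic energy at ωB97M-V/def2-TZVP//B3LYP-D3(BJ)/def2-SVP in the gas phase. On the card the middle eight tenths of the barriers run from 11.0 kcal/mol to 16.7 kcal/mol, around a median of 14.0 kcal/mol. On its own members, one left out at a time, the card's estimate errs by 2.1 kcal/mol on the mean and stays within two kcal/mol for 40% of them. The other members' median gives this reaction 14.0 kcal/mol. The calculation on this reaction itself puts the barrier at 16.2 kcal/mol. This reaction's barrier falls inside the span of eight of ten of the card's barriers. The estimate came out 2.2 kcal/mol too low, a miss about as large as the card's mean error of 2.1 kcal/mol. The card tells the two breaking bonds by their length: in each of its reactions the shorter one and the longer one; at the saddle point, eight of ten of the card's reactions show the shorter breaking bond (C2-N4 here) at 1.71 Å to 1.84 Å; estimate 1.80 Å, calculation 1.85 Å; eight of ten of the card's reactions show the longer breaking bond (C1-N6 here) at 1.85 Å to 1.97 Å; estimate 1.88 Å, calculation 1.87 Å.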